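`CC(C)O[C@:1]1(C)[CH:9]=[CH:5][O:4]1`

An isopropoxy group and a methyl group sit on C1, and C9 and C5 each carry one hydrogen: `CC(C)O[C@:1]1(C)[CH:9]=[CH:5][O:4]1>>CC(C)O/[C:1](C)=[CH:9]/[CH:5]=[O:4]`. The step drawn here, read from left to right, is a four-electron ring opening of a 2H-oxete. The reactant `CC(C)O[C@:1]1(C)[CH:9]=[CH:5][O:4]1` is a four-membered ring of three carbons and one oxygen, with one carbon-carbon double bond in it. The product `C/[C:1](=[CH:9]\[CH:5]=[O:4])OC(C)C` is an open chain: an aldehyde whose carbon-carbon double bond carries the isopropoxy group and the methyl group at its other end. O4-C1 breaks, and that opens the ring. C9-C1 rises to a double bond. C5-C9 drops to a single bond. O4-C5 rises to a double bond, and this is the aldehyde's carbonyl group. C1 is a stereocentre in the reactant and is none in the product. Across the new C9-C1 double bond, the isopropoxy group and C5 are drawn trans. The level is B3LYP-D3(BJ)/def2-SVP in the gas phase, for geometries and harmonic frequencies too; for both reaction energies the reactant side's energy is taken off the product side's: a difference between the reactant and the product, each at its lowest located minimum; throughout this class one molecule becomes another; free energies are for ideal gases at 298.15 K, each species at 1 atm. This step has an electronic reaction energy of -30.5 kcal/mol; in free energy it stands at -31.2 kcal/mol: a correction of -0.7 kcal/mol. -1.2 kcal/mol is the entropy term by itself: with the count of molecules unchanged, translation carries over and rotation nearly so; the rest of the correction, +0.5 kcal/mol, is zero-point energy and thermal enthalpy. For the 14,077 computed steps of whatever class in which one molecule becomes another, the largest with 26 non-hydrogen atoms, the corrections centre on a median of 0.0 kcal/mol, with four in five between -1.7 kcal/mol and +2.8 kcal/mol; a step of an unknown class can go by its electronic reaction energy alone, give or take 2.8 kcal/mol. Within the class, over 319 counted steps, the correction has its median at -1.3 kcal/mol; -2.0 kcal/mol to -0.7 kcal/mol holds four of five; this step's own correction lies at the upper end of that range. The finer rule puts the reaction energy in free energy of a further step of the class at its electronic reaction energy less 1.3 kcal/mol, margin 0.7 kcal/mol, as far as that range reaches from the median; a margin here is on the correction alone, not on the reaction energy's own accuracy. Worked on this step, the rule by the count of molecules keeps -30.5 kcal/mol; computed: -31.2 kcal/mol; 0.7 kcal/mol apart, inside the count's margin of 2.8 kcal/mol. By the class's rule the estimate is -30.5 kcal/mol less 1.3 kcal/mol, or -31.8 kcal/mol: a gap of 0.6 kcal/mol to the computed -31.2 kcal/mol, inside that rule's margin of 0.7 kcal/mol; on this step the class's rule is the closer of the two.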